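`FC(F)(F)c1cccc([N:9]=[N+:6]=[N-:8])c1.C[C:3]#[C:7]Br>>C[c:3]1[n:9](-c2cccc(C(F)(F)F)c2)[n:6][n:8][c:7]1Br`

`CC(C)(C)[N:9]=[N+:6]=[N-:8].C[C:3]#[C:7]Br>>CC(C)(C)[n:9]1[n:6][n:8][c:7](Br)[c:3]1C`

Read from left to right, both reactions drawn here are of one class: each is a 1,3-dipolar cycloaddition of an azide to an alkyne.

The single change between the two structures is the group on N9. The 3-(trifluoromethyl)phenyl member carries a benzene ring there, joined to N9 through one ring carbon, with a trifluoromethyl group at the meta position to that carbon. The tert-butyl member carries a tert-butyl group, joined to N9 through its quaternary carbon. The rest of the two drawings is identical. Each azide is a chain of three nitrogen atoms, N9, N6 and N8, drawn with a double bond on each side of N6, a positive formal charge on N6 and a negative formal charge on N8. The partner in both members is one alkyne, with a triple bond between C3 and C7, a methyl group on C3 and a bromine atom on C7. Two bonds form in each member: N9-C3 and N8-C7. No bond breaks as drawn: C3-C7 and N6-N8 remain as bonds of the new ring. The changed group stands directly on N9, an atom that gains a bond. Each product is a triazole, a ring of five atoms running C3, N9, N6, N8, C7. The methyl group stays on C3, the bromine atom stays on C7, and N9, next to C3, keeps the group that the azide brought.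

Gaps of 1.0 kcal/mol or less are left uncalled; no structure is optimised anew for either level: the geometries are those of B3LYP-D3(BJ)/def2-SVP; the kind of energy and the medium stay the same throughout: electronic energy, in the gas phase; a barrier means, for both members, the height above the separated molecules.

The 3-(trifluoromethyl)phenyl member's barrier stands at 15.8 kcal/mol and the tert-butyl member's at 17.6 kcal/mol at B3LYP-D3(BJ)/def2-SVP: the 3-(trifluoromethyl)phenyl member has the lower one, by 1.8 kcal/mol.

The barriers at ωB97M-V/def2-TZVP are 21.2 kcal/mol for the 3-(trifluoromethyl)phenyl member and 22.8 kcal/mol for the tert-butyl member: the 3-(trifluoromethyl)phenyl member has the lower one, by 1.6 kcal/mol.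

The barriers move by +5.4 kcal/mol for the 3-(trifluoromethyl)phenyl member and by +5.2 kcal/mol for the tert-butyl member between B3LYP-D3(BJ)/def2-SVP and ωB97M-V/def2-TZVP; the tert-butyl member's barrier less the 3-(trifluoromethyl)phenyl member's makes a gap of +1.8 kcal/mol before the change and of +1.6 kcal/mol after, a move of 0.2 kcal/mol.

Taking the counted pairs of the class together, 420 pairs of 327 reactions, a gap moves by 0.4 kcal/mol in the median where a barrier moves by 6.0 kcal/mol (sizes alone), and by 0.7 kcal/mol or less in eight pairs of ten; where the gap is called at B3LYP-D3(BJ)/def2-SVP, in 226 pairs, the order holds at ωB97M-V/def2-TZVP in 192, turns in 1 and is too close to call in 33; this pair is one of those counted.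

For a further pair of this class, what the gap is at B3LYP-D3(BJ)/def2-SVP serves as the estimate at ωB97M-V/def2-TZVP, and 0.7 kcal/mol is what eight of ten keep within; a single barrier is another matter: its median move, 6.0 kcal/mol, is at least twice the gap's, 0.4 kcal/mol; what is counted is how the change of level carries through a pair, not the error of either level.

The gap of this pair moves by 0.2 kcal/mol, which lies within the 0.7 kcal/mol of eight in ten; the pair's order holds: the 3-(trifluoromethyl)phenyl member has the lower barrier at B3LYP-D3(BJ)/def2-SVP and at ωB97M-V/def2-TZVP.

How often such an estimate holds was counted on some computed cases of the class; for further cases it may hold less often.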